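Student: One saddle point, several barrier numbers: which of them is the barrier of this step?

Tutor: Look at the structures: `O=C(SC)C#CC([N:3]1Cc2c(C1)cccc2)(C)C.C[CH2:6][Br:1]>>C(C(C)([N+:3]1(Cc2ccccc2C1)[CH2:6]C)C)#CC(SC)=O.[Br-:1]`. The substrate holds a five-membered ring fused to a benzene ring. N3 is the nitrogen of that ring, with a ring methylene group on each side, and its third neighbour is a carbon bearing two methyl groups and the triple-bonded arm with the thioester group. C6 is a methylene carbon bearing a methyl group and Br1. Between the two sides N3-C6 forms and C6-Br1 breaks, and the product has a formal positive charge on N3, beside bromide.

In kind, the step is a displacement of halide from an alkyl halide by a tertiary amine.

How high does the barrier lie, then, and how does its number change with the kind of energy and with the zero of the count?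

For all that comes, the scale is gas-phase electronic energy, from the separate molecules, except where stated. OrbMol v2 (a neural network potential) provided both energies and geometries. In the calculation this step has a barrier of 25.4 kcal/mol in electronic energy above the separate molecules. The barrier rests on one initial conformer.

The next question concerns the treatment of soft vibrations. In the treatment after Grimme, each vibration's entropy lies between that of a harmonic oscillator and that of a free rotor, and the softer the vibration, the closer to the rotor, while zero-point energy and enthalpy stay harmonic. With that treatment the step shows a barrier of 40.8 kcal/mol in free energy (Grimme's treatment of low modes, at 298 K and 1 atm) above the separated molecules. Set side by side, on the scale of free energy, the barrier counted from the isolated molecules stands 15.4 kcal/mol above its value in electronic energy.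

From which zero is the count made? For these two partners there are two. The other zero gives a barrier of 32.3 kcal/mol in electronic energy above the complex of the two partners. From the partners' complex the electronic barrier is 6.9 kcal/mol higher than from the separate molecules. Turning to free energy on that other zero, the step shows a barrier of 35.2 kcal/mol in free energy above the two partners' complex. The potential mimics ωB97M-V with def2-TZVPD.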